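`CO[C:5](=[CH2:3])[O:1][CH2:9][C:4](C(=O)N(C)C)=[CH2:8]`

What does replacing the dimethylcarbamoyl group on C4 by a nitro group do to the barrier and the transition state of the rearrangement `CO[C:5](=[CH2:3])[O:1][CH2:9][C:4](C(=O)N(C)C)=[CH2:8]>>CO[C:5]([CH2:3][CH2:8][C:4](C(=O)N(C)C)=[CH2:9])=[O:1]`?

As drawn, the two reactants `[CH2:3]=[C:5](OC)[O:1][CH2:9][C:4](=[CH2:8])C(=O)N(C)C` and `[CH2:3]=[C:5](OC)[O:1][CH2:9][C:4](=[CH2:8])[N+](=O)[O-]` differ in that one group alone. C4 also carries the methylene end C8 and the methylene C9, and C9 is bonded to O1. O1 sits on C5, which bears a methoxy group and the methylene end C3. In the step C3-C8 forms and O1-C9 breaks, while C5-O1 and C9-C4 rise to double bonds and C3-C5 and C4-C8 drop to single bonds. The reacting atoms form a ring of six atoms, a chair in both members. The varied group thus sits on an atom that itself gains and loses no bond, next to C8, which gains the new bond, and next to C9, which loses O1.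

From the structures, the forecaster reasoned that C3 would attack C8 with charge passing to the side of C4. It reasoned that a group on C4 drawing electrons from the C4-C8 double bond would make C8 a better acceptor and would stabilise the negative charge building on that side. The forecaster judged that both groups would withdraw electrons, and that the nitro group would do so far more strongly. It argued that the nitrogen lone pair of the dimethylcarbamoyl group would feed the carbonyl and dampen its pull on the alkene. The forecaster expected the nitro member to have the lower barrier by a definite gap.

The level is ωB97M-V/def2-TZVP//B3LYP-D3(BJ)/def2-SVP in the gas phase and the energies are given in electronic energy, unless something else is named; a barrier is counted from the reactant at its lowest located minimum. Concerning the order of the two members, the blind forecast that the nitro member would have the lower barrier holds: the barrier in electronic energy above the reactant at its lowest located minimum at ωB97M-V/def2-TZVP//B3LYP-D3(BJ)/def2-SVP in the gas phase for the dimethylcarbamoyl member, 21.8 kcal/mol, is higher than that for the nitro member, 18.6 kcal/mol. The blind forecast of 3.0 kcal/mol for the gap by which the nitro member would lie below the other, both barriers taken in electronic energy above the reactant at its lowest located minimum at ωB97M-V/def2-TZVP//B3LYP-D3(BJ)/def2-SVP in the gas phase, came out 0.2 kcal/mol too small, which counts as a hit. Going from the dimethylcarbamoyl group to the nitro group on C4, the barrier in electronic energy above the reactant at its lowest located minimum at ωB97M-V/def2-TZVP//B3LYP-D3(BJ)/def2-SVP in the gas phase of the nitro member lies 3.2 kcal/mol below that of the dimethylcarbamoyl member.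

Charges are IAO charges and bond orders are Wiberg bond orders in the IAO basis, at B3LYP-D3(BJ)/def2-SVP. At the transition state the inquiry opens at C9, next to the varied group, with the breaking bond O1-C9. The share of its change in bond order that O1-C9 has made at the transition state of the dimethylcarbamoyl member, 36%, is larger than that at the transition state of the nitro member, 27%. For O1 itself, the charge on O1 at the transition state of the nitro member, -0.39 e, is more positive than that at the transition state of the dimethylcarbamoyl member, -0.42 e. Turning to the forming bond and the carbon ends, the two members are about the same in the share of its change in bond order that C3-C8 has made, the charge on C3, the charge on C9 and the charge on C8, all at the transition state. Inside a single member, at the transition state of the dimethylcarbamoyl member, O1-C9 and C3-C8 are about equally far along. As to the place on the path, the transition state is early in both members.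

The step ends in `C=C(CCC(=O)OC)C(=O)N(C)C` and `C=C(CCC(=O)OC)[N+](=O)[O-]`, and the reaction energy in electronic energy between the separate, relaxed molecules of the two sides at ωB97M-V/def2-TZVP//B3LYP-D3(BJ)/def2-SVP in the gas phase for the dimethylcarbamoyl member, -39.1 kcal/mol, and that for the nitro member, -39.3 kcal/mol, are about the same. Finally, the barrier in electronic energy above the reactant at its lowest located minimum at B3LYP-D3(BJ)/def2-SVP in the gas phase for the dimethylcarbamoyl member, 18.0 kcal/mol, is higher than that for the nitro member, 14.7 kcal/mol.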